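The bonds that have to be broken in `CCC(=O)c1cccc(-[n:4]2[n:2][c:3](C)[o:7][c:8]2=O)c1>>CCC(=O)c1cccc([N-:4][N+:2]#[C:3]C)c1.O=[C:8]=[O:7]` are C3-O7 and N4-C8. The step drawn here, read from left to right, is a loss of carbon dioxide from a 1,3,4-oxadiazol-2(3H)-one to a nitrile imine.

Start with the reactant, `CCC(=O)c1cccc(-[n:4]2[n:2][c:3](C)[o:7][c:8]2=O)c1`. It is a benzene ring with two groups meta to each other: a propanoyl group, which makes the compound an aryl ketone, and a five-membered heterocycle attached through a ring nitrogen. Going round that five-membered ring, the atoms are N4, N2, C3, O7 and C8, and C8 closes back onto N4. Each ring atom can be read off in turn. N4 bears the benzene ring. N2 has its two ring neighbours and carries no group. C3 bears a methyl group. O7 is the ring oxygen, bonded to C3 and to C8. C8 bears an exocyclic carbonyl oxygen, which has no label. So the groups at the reacting atoms are few: an aryl group on N4, a methyl group on C3, and the carbonyl oxygen on C8.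

Now cut the ring at the two named bonds. C3-O7 breaks and N4-C8 breaks. Those two cuts lie on either side of the pair O7 and C8, so the ring opens and one molecule becomes two. C8, O7 and the carbonyl oxygen leave as carbon dioxide, `O=[C:8]=[O:7]`, and C8-O7 rises to a double bond. The other product, `C[C:3]#[N+:2][N-:4]c1cccc(C(=O)CC)c1`, keeps the open chain of N4, N2 and C3. In it C3-N2 is drawn as a triple bond, the positive formal charge stands on N2, and the negative formal charge stands on N4. N2 and N4 remain joined across the step. N4 still bears the benzene ring, and C3 still bears its methyl group, now at the end of the chain. The ketone stays attached to the benzene ring, meta to N4, and none of its bonds is among those that change. Both sides of the step are neutral overall. The question for the path is how far C3-O7 and N4-C8 have each come at the saddle point.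

Energies are electronic, at B3LYP-D3(BJ)/def2-SVP in the gas phase, counted from the minimum at the reactant end of the path; how far a bond has come means the share made of its change in Wiberg bond order between the path's two ends. This step's barrier is 53.1 kcal/mol and its reaction energy +37.0 kcal/mol. At the saddle point C3-O7 measures 2.30 Å (bond order 0.15) and N4-C8 measures 1.75 Å (bond order 0.54). 70%: so far, on the mean, the two breaking bonds have come at the saddle point; over 44 steps of the class, computed alike, the median is 70%, and the middle eight tenths run from 68% to 70%: this step lies at the upper edge of that span, within a point of its end. These steps split at their median reaction energy, +37.1 kcal/mol: the less uphill half has its saddle points at a median of 70%, the other half at 70%: within a point of each other: in this class the two halves do not part; this step is of the less uphill half. Its class beside two others computed alike, in the order of their median reaction energies; each gives that median and the median of how far the bonds have come at the saddle points: 279 steps of the kind a 1,3-dipolar cycloaddition of a nitrile imine to an alkene: -56.1 kcal/mol, 23%; 43 steps of the kind a [2,3]-sigmatropic rearrangement of an allylic sulfoxide or selenoxide (the Mislow-Evans type): -10.6 kcal/mol, 45%; this step's own class, 44 steps: +37.1 kcal/mol, 70%. In 98 of every 100 steps of this step's class the bond that stands in C3-O7's place is further along at the saddle point than the one in N4-C8's, in 0 the other way round; in 2 the two are level or no call can be made; in this step C3-O7 is the further along. A next step of this step's class has 2 points to allow for around the class's median: eight of ten or more of its steps keep within that. At the more reliable ωB97M-V/def2-TZVP the median reaction energy for the [2,3]-sigmatropic rearrangement of an allylic sulfoxide or selenoxide would be about -2 kcal/mol in place of -10.6 kcal/mol. By experiment, the equilibrium between an allylic sulfoxide and its sulfenate usually lies on the side of the sulfoxide.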